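How can one saddle point have several barriers, and which number is "the barrier" of this step?

Start with the drawing: `CCC[C:9]1([C:2](=O)[N-:3][Br:8])CCC1>>CCC[C:9]1([N:3]=[C:2]=O)CCC1.[Br-:8]`. On the left, C9 is a ring carbon that bears a propyl chain and the carbonyl carbon C2, and C2 carries N3, which holds the negative charge and the bromine Br8. The ring contains four carbon atoms. On the right, N3 stands on C9, C2 keeps its oxygen, and the bromine has left as an ion. Reading across the arrow, C9-N3 forms, C9-C2 breaks and N3-Br8 breaks. C2-N3 rises to a double bond. As drawn, from left to right, this step is a Hofmann rearrangement of an N-haloamide anion to an isocyanate and a halide ion.

Now to your question. A barrier is a difference between two energies on a path, and the bare word leaves several things open. From which point is it counted? At which level of theory? In which medium?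

We need a convention to work from, and here it is: unless something else is named, an energy here is an electronic energy at ωB97M-V/def2-TZVP on geometries from B3LYP-D3(BJ)/ma-def2-SVP (with p functions on hydrogen) in a conductor-like polarizable continuum model of water and a barrier is counted from the reactant at its lowest located minimum; the geometries were optimised in that medium too. With that settled, the step has a barrier of 17.7 kcal/mol at ωB97M-V/def2-TZVP//B3LYP-D3(BJ)/ma-def2-SVP (with p functions on hydrogen) in a conductor-like polarizable continuum model of water, in electronic energy, above the reactant at its lowest located minimum.

Take the starting point of the count. The path has a minimum at its reactant end, and that is a starting point of its own. Counted from there, the calculation gives a barrier of 17.7 kcal/mol at ωB97M-V/def2-TZVP//B3LYP-D3(BJ)/ma-def2-SVP (with p functions on hydrogen) in a conductor-like polarizable continuum model of water, in electronic energy, above the minimum at the reactant end of the path.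

Next comes the level of theory. Keep the geometries, change the level, and what number appears each time? For this saddle point, the barrier in electronic energy above the reactant at its lowest located minimum in a conductor-like polarizable continuum model of water, always with the saddle point and the minima on both sides as optimised at B3LYP-D3(BJ)/ma-def2-SVP (with p functions on hydrogen), comes to 13.5 kcal/mol at B3LYP-D3(BJ)/ma-def2-SVP (with p functions on hydrogen), 12.2 kcal/mol at B3LYP-D3(BJ)/def2-TZVP, 17.1 kcal/mol at M06-2X/def2-TZVP, 17.1 kcal/mol at ωB97X-D/def2-TZVP and 17.7 kcal/mol at ωB97M-V/def2-TZVP.

Last comes the medium. What does it do to the barrier of this anion? Going from the gas phase to a conductor-like polarizable continuum model of dichloromethane at B3LYP-D3(BJ)/ma-def2-SVP (with p functions on hydrogen), both on the geometries optimised in a conductor-like polarizable continuum model of water, in electronic energy, lowers the barrier, counted from the reactant at its lowest located minimum, by 4.0 kcal/mol. Next, going from the gas phase to a conductor-like polarizable continuum model of acetonitrile at B3LYP-D3(BJ)/ma-def2-SVP (with p functions on hydrogen), both on the geometries optimised in a conductor-like polarizable continuum model of water, in electronic energy, lowers the barrier, counted from the reactant at its lowest located minimum, by 4.7 kcal/mol. Then, going from the gas phase to a conductor-like polarizable continuum model of water at B3LYP-D3(BJ)/ma-def2-SVP (with p functions on hydrogen), both on the geometries optimised in a conductor-like polarizable continuum model of water, in electronic energy, lowers the barrier, counted from the reactant at its lowest located minimum, by 4.8 kcal/mol.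

And where does the step lead, once it has crossed the saddle point? The step has a reaction energy of -43.2 kcal/mol at ωB97M-V/def2-TZVP//B3LYP-D3(BJ)/ma-def2-SVP (with p functions on hydrogen) in a conductor-like polarizable continuum model of water, in electronic energy, between the minima at the two ends of the path. It has a reaction energy of -46.4 kcal/mol at B3LYP-D3(BJ)/ma-def2-SVP (with p functions on hydrogen) in a conductor-like polarizable continuum model of water, in electronic energy, between the minima at the two ends of the path.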